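`[CH:1]#[N+:7][NH-:9].CC/[CH:6]=[CH:4]/[N+](=O)[O-]>>CC[C@@H:6]1[CH:1]=[N:7][NH:9][C@H:4]1[N+](=O)[O-]`

`[CH:1]#[N+:7][NH-:9].CO/[CH:6]=[CH:4]/[N+](=O)[O-]>>CO[C@H:6]1[CH:1]=[N:7][NH:9][C@@H:4]1[N+](=O)[O-]`

The two reactions drawn here belong to one class: read from left to right, each is a 1,3-dipolar cycloaddition of a nitrile imine to an alkene.

Between the two drawings one thing changes: the ethyl member has an ethyl group on C6, and the methoxy member has a methoxy group there. The nitrile imine is the same molecule in both: a chain of three atoms, C1, N7 and N9, with a hydrogen on each end atom, a triple bond C1-N7, a formal plus charge on N7 and a formal minus charge on N9. The other partner is an alkene with a double bond C6-C4, drawn trans, and a nitro group on C4. No bond breaks in either drawing; two bonds form, C1-C6 and N9-C4. C6-C4 drops to a single bond, and C1-N7 drops to a double bond. The changed group stands directly on a reacting atom: C6 is the carbon that takes on the new bond to C1. The ethyl member joins its group to C6 through carbon, the methoxy member through oxygen. Each product is a ring of five atoms, C1, N7, N9, C4 and C6, with a hydrogen on N9, the nitro group on C4 and the changed group on C6. The formal charges on N7 and N9 are gone.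

At 1.0 kcal/mol or less a gap counts as too close to call; either member's barrier starts from the separated molecules; every barrier below is an electronic energy in the gas phase; the geometries come from B3LYP-D3(BJ)/def2-SVP for both levels.

At M06-2X/def2-TZVP the calculation gives 5.0 kcal/mol for the ethyl member and 9.1 kcal/mol for the methoxy member, a gap of 4.1 kcal/mol with the ethyl member as the lower.

The ethyl member's barrier stands at 4.4 kcal/mol and the methoxy member's at 8.5 kcal/mol at ωB97M-V/def2-TZVP; the gap is 4.1 kcal/mol, and the lower barrier is the ethyl member's.

The ethyl member's barrier moves by -0.6 kcal/mol from M06-2X/def2-TZVP to ωB97M-V/def2-TZVP, the methoxy member's by -0.6 kcal/mol: taken as the methoxy member's barrier less the ethyl member's, the gap is +4.1 kcal/mol before the change and after, the same to the tenth.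

Over 115 counted pairs, made of 134 reactions of this class, a barrier's move has a median size of 1.4 kcal/mol, a gap's move one of 0.2 kcal/mol, and eight of ten gaps move by no more than 0.4 kcal/mol; where the gap is called at M06-2X/def2-TZVP, in 83 pairs, the order holds at ωB97M-V/def2-TZVP in 81, turns in none and is too close to call in 2; this pair is among those counted.

If a further pair of this class is in question, the gap at ωB97M-V/def2-TZVP is estimated as the gap at M06-2X/def2-TZVP, plus or minus 0.4 kcal/mol in eight cases of ten; a single barrier is another matter: its median move, 1.4 kcal/mol, is at least twice the gap's, 0.2 kcal/mol; what is counted is what the change of level does to a pair's gap, not the error of either level.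

Worked on this pair: a move of 0.0 kcal/mol, within the allowance of 0.4 kcal/mol; and the order stands: the lower barrier is the ethyl member's at M06-2X/def2-TZVP and at ωB97M-V/def2-TZVP.

How often such an estimate holds was counted on some computed cases of the class; for further cases it may hold less often.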